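Groups at the reacting atoms, straight from the drawing: `[CH:5]#[N+:2][CH2-:7].CS[CH:6]=[CH2:1]>>CS[C@H:6]1[CH:5]=[N:2][CH2:7][CH2:1]1`. The step drawn here, read from left to right, is a 1,3-dipolar cycloaddition of a nitrile ylide to an alkene. In `[CH:5]#[N+:2][CH2-:7]` the two carbon ends carry hydrogen and nothing else: C5 has one hydrogen and C7 has two. N2 stands between them, triple-bonded to C5 and single-bonded to C7. It bears the formal plus charge, and C7 bears the formal minus charge. The partner `CS[CH:6]=[CH2:1]` is methyl vinyl sulfide. Its double bond runs between C6 and C1. C6 carries one hydrogen and the sulfur of the methylthio group, and C1 is a methylene end with two hydrogens. The sulfur is bonded to C6 and to a methyl carbon, and neither of those bonds is among the ones that change.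

Now the changes. Two bonds form, both of them carbon-carbon. C5-C6 forms between the ylide's one-hydrogen end and the sulfur-bearing alkene carbon. C7-C1 forms between the two methylene ends. C6-C1 drops to a single bond.

The drawn product is `CS[C@H:6]1[CH:5]=[N:2][CH2:7][CH2:1]1`, and it carries neither formal charge. What is new in it is a five-membered ring of C6, C5, N2, C7 and C1, with a carbon-nitrogen double bond in place of the triple bond. C6 now bears hydrogen, the methylthio group and two ring carbons, and it is drawn as a stereocentre. C7 and C1 are ring methylene groups.

The geometries come from B3LYP-D3(BJ)/def2-SVP; the barriers, electronic energies in the gas phase, count from the separated molecules. Between M06-2X/def2-TZVP and ωB97M-V/def2-TZVP this step's barrier moves by -0.3 kcal/mol: from 10.2 kcal/mol to 9.9 kcal/mol. For that change the class's median is -0.2 kcal/mol over 102 steps computed alike; eight of ten lie between -0.5 kcal/mol and +0.1 kcal/mol; this step lies inside that span. A small median move, -0.2 kcal/mol: on a next step of this class computed alike allow for 0.3 kcal/mol around the barrier at M06-2X/def2-TZVP with the median added: so near the sum came to the barrier at ωB97M-V/def2-TZVP in eight of ten or more of these steps. On this step itself 10.2 kcal/mol with the median added gives 10.0 kcal/mol, 0.1 kcal/mol from the 9.9 kcal/mol at ωB97M-V/def2-TZVP: within that allowance.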